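`C[O:2][CH2:9][C@@H:8]1O[CH2:5]1`

As drawn, C9 is a methylene group that carries the methoxy oxygen O2 and hangs off C8, a carbon of an epoxide ring. The step as drawn: `C[O:2][CH2:9][C@@H:8]1O[CH2:5]1>>C[O:2][CH2:5]O[CH:8]=[CH2:9]`. In this step, as in every member of its class, a carbon-oxygen bond forms, a carbon-carbon bond breaks, a carbon-oxygen bond breaks and a carbon-carbon single bond becomes a double bond; the members are steps that start from one molecule, all from two public data sets and recomputed here. Membership goes by the changing bonds and by which of them share an atom, not by what else the molecule bears; the largest member has 10 non-hydrogen atoms.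

Back to this molecule. The epoxide is a three-membered ring of C8, C5 and one oxygen that carries no label. C8 holds one hydrogen and the side chain, C5 holds two hydrogens, and O2 also carries a methyl group. Four bonds change. O2-C5 forms, which puts the methoxy oxygen on the ring methylene. C8-C5 breaks, which opens the ring between its two carbons. O2-C9 breaks, which takes the methoxy oxygen off the side chain. C9-C8 rises to a double bond. At the saddle point the reacting atoms O2, C5, C8 and C9 form a ring of four atoms. The product is an open chain: C5 is a methylene between O2 and the old ring oxygen, C8 is a vinyl carbon bearing that oxygen and one hydrogen, and C9 is a terminal methylene.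

Barriers from the minimum at the reactant end of the path, in electronic energy, in the gas phase, on geometries optimised at B3LYP-D3(BJ)/def2-SVP. 73.3 kcal/mol at B3LYP-D3(BJ)/def2-SVP, 77.8 kcal/mol at ωB97M-V/def2-TZVP: this step's barrier moves by +4.5 kcal/mol between the two. The class's own record, 343 steps computed alike: a median move of +3.6 kcal/mol, eight of ten from +0.9 kcal/mol to +6.6 kcal/mol: this step lies inside that span. Take the barrier at B3LYP-D3(BJ)/def2-SVP of a next step computed alike and add the median of its class; the barrier at ωB97M-V/def2-TZVP should lie within 3.0 kcal/mol of that: the sum lay that near in eight of ten or more of the steps counted. Left as it stands, this step's 73.3 kcal/mol at B3LYP-D3(BJ)/def2-SVP lies 4.5 kcal/mol from its barrier at ωB97M-V/def2-TZVP; once the median is added the distance is 0.9 kcal/mol (the sum: 76.9 kcal/mol): within the allowance. This step is one of the 343 steps counted.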